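The bonds to be made and broken are named by the labels of `C/[N+:8]([CH2-:2])=[CH:9]\c1ccc(F)cc1.CS[C:4]#[CH:5]>>CS[C:4]1=[CH:5][CH2:2][N:8](C)[C@@H:9]1c1ccc(F)cc1`: C9-C4 and C2-C5 are to be made, and the drawing shows none broken. The step drawn here, read from left to right, is a 1,3-dipolar cycloaddition of an azomethine ylide to an alkyne. On the left stands the ylide, a chain of C2, N8 and C9. N8 carries the formal positive charge and a methyl group. C2 is a methylene end with the formal negative charge, joined to N8 by a single bond. C9 is joined to N8 by a double bond and carries one hydrogen and a para-fluorophenyl group. Beside it stands a small terminal alkyne: C4 and C5 are joined by a triple bond, C4 carries a methylthio group through its sulfur, and C5 carries one hydrogen. On the right stands one neutral molecule with a ring of five atoms: N8, C2, C5, C4 and C9. Each end of the ylide takes one new bond, and each alkyne carbon takes one. The new bond C9-C4 joins the aryl-bearing carbon to the sulfur-bearing carbon, and the new bond C2-C5 joins the methylene end to the alkyne carbon with the hydrogen. C9-N8 drops to a single bond. C4-C5 drops to a double bond, the one double bond of the ring, with the methylthio group on C4. The formal charges on N8 and C2 are gone. C9 is a stereocentre in the product, drawn with one configuration. Electronic energies in the gas phase are used throughout; one set of geometries, optimised at B3LYP-D3(BJ)/def2-SVP, serves both levels; by reaction energy is meant the difference between the separate, relaxed molecules of the two sides. At M06-2X/def2-TZVP this step's reaction energy is -83.7 kcal/mol; at ωB97M-V/def2-TZVP it is -90.3 kcal/mol; the shift is -6.6 kcal/mol. For this class (482 counted steps), the median shift is -5.5 kcal/mol, with eight of ten between -6.7 kcal/mol and -4.3 kcal/mol; among those counted, this step lies inside that span. With a further step of this class in hand, the estimate of the reaction energy at ωB97M-V/def2-TZVP is the value at M06-2X/def2-TZVP less 5.5 kcal/mol, with a margin of 1.2 kcal/mol, as far as that span reaches from the median; such a margin covers the move from one level to the other and says nothing of the error left at the second. This step by the rule: -83.7 kcal/mol less 5.5 kcal/mol comes to -89.2 kcal/mol, where ωB97M-V/def2-TZVP gives -90.3 kcal/mol, 1.1 kcal/mol away, inside the margin.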